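Bonds first: in `Cc1cccc(-[n:2]2[n:8][c:3](C)[o:5][c:6]2=O)c1>>Cc1cccc([N-:2][N+:8]#[C:3]C)c1.O=[C:6]=[O:5]` the two to break are C3-O5 and N2-C6. The step drawn here, read from left to right, is a loss of carbon dioxide from a 1,3,4-oxadiazol-2(3H)-one to a nitrile imine. No pair of atoms that stands apart in the reactant ends up bonded. The reactant `Cc1cccc(-[n:2]2[n:8][c:3](C)[o:5][c:6]2=O)c1` has a five-membered ring running N2, N8, C3, O5, C6 and back to N2. N2 carries a phenyl ring, and that ring's methyl group stands meta to N2. N8 has no substituent, and with localised bonds it shares the ring's one double bond with C3. C3 carries a methyl group of its own and is joined to O5. C6 stands between O5 and N2 and carries the carbonyl oxygen outside the ring. The open-chain product `C[C:3]#[N+:8][N-:2]c1cccc(C)c1` has the methyl group on C3 and C3-N8 drawn as a triple bond. N8 bears a formal positive charge, and its neighbour N2 bears a formal negative charge and the phenyl ring. The other product, `O=[C:6]=[O:5]`, is C6 with its carbonyl oxygen and O5, with C6-O5 drawn as a double bond. A barrier is counted from the reactant at its lowest located minimum; every barrier here is an electronic energy at B3LYP-D3(BJ)/def2-SVP; every structure stays as optimised in the gas phase; a solvent model changes the energy alone. This step has a barrier of 50.1 kcal/mol in a conductor-like polarizable continuum model of acetonitrile and one of 50.3 kcal/mol in the SMD (solvation model based on density) continuum model of acetonitrile: a change of +0.2 kcal/mol. Taking the 111 counted steps of the class together, the median of the shifts is +0.5 kcal/mol, and +0.2 kcal/mol to +0.8 kcal/mol is the span of eight in ten; this step, itself counted, lies at the lower edge of that span. If a further step of this class is in question, its barrier in the conductor-like model of acetonitrile plus 0.5 kcal/mol stands for the one in the SMD model of acetonitrile; the margin on that is 0.3 kcal/mol, the farthest that the span runs from its median; the margin takes up the spread of the shift: how near a continuum model comes to a real solvent is another matter; the margin of this class is larger than half of its median shift (0.3 kcal/mol against 0.5 kcal/mol): in eight of ten counted steps the barrier shifts the same way, by +0.2 kcal/mol at one end and +0.8 kcal/mol at the other. With this step's own numbers the rule reads 50.1 kcal/mol plus 0.5 kcal/mol, or 50.6 kcal/mol, while the SMD model of acetonitrile gives 50.3 kcal/mol, and that leaves 0.3 kcal/mol, inside the margin; with nothing added the gap would be 0.2 kcal/mol: on this step the rule does worse than leaving the barrier as it is.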